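`COC(=O)O[C:3]1=[CH:8][CH:2]=[CH:5][C@H:6]1[SiH3:7]`

Start with the ring. Five carbons close it in the reactant. C3 is doubly bonded to C8, and C2 is doubly bonded to C5. The fifth ring carbon, C6, is the saturated one, and it carries one hydrogen and the silyl group through its silicon, Si7. On one side C6 is bonded to C5, and on the other side to C3. C3 carries a substituent of its own: the oxygen of a methyl carbonate group. The silyl group therefore stands on the carbon right next to the carbonate-bearing carbon, and C8, C2 and C5 each carry one hydrogen.

Written out with labels on the reacting atoms, the step is `COC(=O)O[C:3]1=[CH:8][CH:2]=[CH:5][C@H:6]1[SiH3:7]>>COC(=O)O[C:3]1=[CH:6][C@H:5]([SiH3:7])[CH:2]=[CH:8]1`. On the right-hand side the silyl group stands on C5, which is now the saturated ring carbon. C6 now carries one hydrogen and is doubly bonded to C3. The carbonate stands on C3 on both sides.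

As drawn, from left to right, this step is a [1,5]-sigmatropic shift of a silyl group around a cyclopentadiene ring.

Which bonds does that take? Si7-C5 forms and Si7-C6 breaks. C6-C3 rises to a double bond, and C2-C8 rises to a double bond. C5-C2 drops to a single bond, and C8-C3 drops to a single bond. The ring keeps its five carbons on both sides as drawn.

What should such a shift look like from the structures alone? The forecaster reasoned that the long silicon-carbon bond would let silicon reach across the ring edge and bridge two adjacent carbons. It pictured the saddle point as a silyl group held over that edge. From that picture the forecaster concluded that the bond to C6 would lengthen while the bond to C5 would shorten at the same time. The forecaster argued that no stable bridged species would exist to pause in, so the path should run in a single stage with no intermediate. The forecaster reasoned that reactant and product would be close in energy, so the transition state should be central. The forecaster expected a low barrier and fixed a figure for it ahead of any calculation.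

The path can now be followed from the reactant end, and two conventions come with it. For the energies that come next, unless something else is named, an energy here is an electronic energy at B3LYP-D3(BJ)/def2-SVP in the gas phase, and a barrier is counted from the minimum at the reactant end of the path. The bond orders are of Wiberg's kind, in the IAO basis and the charges are IAO charges.

Where does Si7 stand near the start of the stretch in which the bonds change? At 1% of the stretch of the path in which the bonds change the electronic energy at B3LYP-D3(BJ)/def2-SVP in the gas phase is 3.0 kcal/mol above the minimum at the reactant end of the path, with Si7-C5 at 2.58 Å (bond order 0.07), Si7-C6 at 1.95 Å (0.77).

The thing to watch from here is the pair of distances from Si7 to its two ring carbons, along with the bond orders that go with them. Where along the stretch does the energy reach its top? The transition state lies at 44% of the stretch of the path in which the bonds change.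

What does the molecule look like at that saddle? At 44% of the stretch of the path in which the bonds change the electronic energy at B3LYP-D3(BJ)/def2-SVP in the gas phase is 14.1 kcal/mol above the minimum at the reactant end of the path, with Si7-C5 at 2.17 Å (bond order 0.42), Si7-C6 at 2.16 Å (0.42). In the calculation, at the transition state, Si7-C6 and Si7-C5 are about equally far along. For the place of the saddle on the path, the blind forecast that the transition state would be central holds: judged by how far the bond changes have come, the transition state is central.

How high is it? In the calculation the climb comes out as a barrier in electronic energy above the minimum at the reactant end of the path at B3LYP-D3(BJ)/def2-SVP in the gas phase that comes to 14.1 kcal/mol. Beside that figure stands a barrier in electronic energy above the minimum at the reactant end of the path at ωB97M-V/def2-TZVP//B3LYP-D3(BJ)/def2-SVP in the gas phase that comes to 12.7 kcal/mol. Regarding the height, the blind forecast of 14.0 kcal/mol for the barrier in electronic energy above the minimum at the reactant end of the path at B3LYP-D3(BJ)/def2-SVP in the gas phase lies 0.1 kcal/mol under the calculated value and counts as a hit.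

Does the path pause anywhere on the way across? The blind forecast that the path would run in one stage holds: the path runs in one stage.

Now the two silicon-carbon bonds, taken one at a time. Si7-C6 is half changed at 43% of the stretch of the path in which the bonds change. Si7-C5 is half changed at 44% of that stretch. On their sequence, the blind forecast that the two bonds would change together along the path is left without a verdict here.

What is left to look at lies past the saddle, where the silicon has its two distances the other way round. Which values do they take a little further on? At 50% of the stretch of the path in which the bonds change the electronic energy at B3LYP-D3(BJ)/def2-SVP in the gas phase is 13.3 kcal/mol above the minimum at the reactant end of the path, with Si7-C5 at 2.10 Å (bond order 0.53), Si7-C6 at 2.22 Å (0.31).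

The point at 50% of that stretch is not the path's end: its energy stands 14.7 kcal/mol above the minimum at the product end of the path. The calculation gives a reaction energy in electronic energy between the minima at the two ends of the path at B3LYP-D3(BJ)/def2-SVP in the gas phase that comes to -1.4 kcal/mol.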